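`C[C@H:8]1[O:6][C:3](=O)[CH2:9][CH:1]=[C:2]1c1cccc([N+](=O)[O-])c1`

The bonds to be broken are C9-C3 and C8-O6: `C[C@H:8]1[O:6][C:3](=O)[CH2:9][CH:1]=[C:2]1c1cccc([N+](=O)[O-])c1>>C/[CH:8]=[C:2](\c1cccc([N+](=O)[O-])c1)[CH:1]=[CH2:9].O=[C:3]=[O:6]`. No bond has to be made between atoms that stand apart in the reactant; the remaining changes are changes of bond order. The reactant holds a six-membered ring with one oxygen atom in it. Going round the ring, the atoms are O6, C3, C9, C1, C2 and C8. C3 carries the carbonyl oxygen outside the ring, C9 is a methylene carbon, C1 and C2 share the ring double bond, C2 carries the nitrophenyl group, and C8 carries a methyl group and one hydrogen. With C9-C3 and C8-O6 broken, C3 leaves with O6 and the carbonyl oxygen as carbon dioxide. O6 then has C3 as its only bonding partner, and C3 has two oxygen atoms and no carbon. The remaining chain runs C9, C1, C2, C8. In it, C9-C1 rises to a double bond, C2-C8 rises to a double bond and C1-C2 drops to a single bond, while O6-C3 rises to a double bond in the departing molecule. The diene keeps the nitrophenyl group on C2 and the methyl group on C8. Every bond of the ring takes part: two break and four change their order. The step drawn here, read from left to right, is a retro-hetero-Diels-Alder loss of carbon dioxide from a 3,6-dihydro-2-pyranone to a diene.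

Several things remain open. Where on the path does the transition state lie? Do C9-C3 and C8-O6 break together, or one after the other? How high is the barrier, and how do the two ends of the path compare in energy? What follows is electronic energy at B3LYP-D3(BJ)/def2-SVP in the gas phase wherever nothing else is named, with each barrier counted from the minimum at the reactant end of the path. Bond orders are Wiberg bond orders in the IAO basis.

The lengths to watch are those of the two breaking bonds: C9-C3, between the methylene carbon and the carbonyl carbon, and C8-O6, between the ring oxygen and the carbon with the methyl group. 24% into the stretch of the path in which the bonds change, the electronic energy at B3LYP-D3(BJ)/def2-SVP in the gas phase stands at 26.7 kcal/mol above the minimum at the reactant end of the path; C9-C3 is 1.56 Å long (bond order 0.90), C8-O6 is 1.88 Å long (0.65). The next place to look at is the top of the energy profile. The transition state comes at 53% of the stretch of the path in which the bonds change, and judged by how far the bond changes have come, the transition state is central. How far have the two breaking bonds stretched at that saddle point? 53% into the stretch of the path in which the bonds change, the electronic energy at B3LYP-D3(BJ)/def2-SVP in the gas phase stands at 37.1 kcal/mol above the minimum at the reactant end of the path; C9-C3 is 1.77 Å long (bond order 0.61), C8-O6 is 2.20 Å long (0.26). The calculation gives a 37.1 kcal/mol barrier in electronic energy above the minimum at the reactant end of the path at B3LYP-D3(BJ)/def2-SVP in the gas phase. Beside it stands a 42.3 kcal/mol barrier in electronic energy above the minimum at the reactant end of the path at ωB97M-V/def2-TZVP//B3LYP-D3(BJ)/def2-SVP in the gas phase.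

The question of sequence can now be taken up, with the progress of each breaking bond placed on the same stretch of the path. Along the path the bonds change in one stage. C8-O6 reaches half of its change at 40% of the stretch of the path in which the bonds change, and C9-C3 reaches half of its change at 61% of that stretch. In this reaction, along the path C9-C3 lags behind C8-O6.

Beyond the saddle point, the same two lengths remain the thing to look at, now with carbon dioxide taking shape at C3. 75% into the stretch of the path in which the bonds change, the electronic energy at B3LYP-D3(BJ)/def2-SVP in the gas phase stands at 30.4 kcal/mol above the minimum at the reactant end of the path; C9-C3 is 2.06 Å long (bond order 0.27), C8-O6 is 2.34 Å long (0.08). The point at 75% of that stretch is not the path's end: its energy stands 29.6 kcal/mol above the minimum at the product end of the path. The step carries a 0.8 kcal/mol reaction energy in electronic energy between the minima at the two ends of the path at B3LYP-D3(BJ)/def2-SVP in the gas phase.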